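At the reactant end of the path, before any bond has started to change, the atoms stand as on the left of this reaction: `CO[C:4]1=[CH:3][C@@H:1](c2cccnc2)[C:9]1=O>>CO[C:4](/[CH:3]=[CH:1]/c1cccnc1)=[C:9]=O`. As drawn, from left to right, this step is an electrocyclic ring opening of a cyclobutenone to a vinylketene. The reactant is a neutral four-membered carbocycle with one ring double bond and one ring carbonyl group. Its ring atoms, in order, are C4, C3, C1 and C9. C4 and C3 share the ring double bond. C4 bears a methoxy group, attached through oxygen, and is also bonded to the carbonyl carbon C9. C3 bears one hydrogen. C1 is the saturated ring atom: it bears one hydrogen and a pyridine ring, attached through the ring carbon that has one carbon between it and the ring nitrogen, and it is the one stereocentre of the drawn reactant. C9 carries the carbonyl oxygen and has no other substituent; its two ring neighbours are C4 and C1. The methoxy group thus stands on the alkene carbon next to the carbonyl carbon, and the pyridine ring stands on the saturated carbon next to the carbonyl carbon on its other side.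

The change can be read by comparing the two sides atom by atom. The two species are isomers: nothing enters or leaves, and the methoxy group, the pyridine ring and the carbonyl oxygen keep their attachments. C9-C1 breaks, and it is the one bond lost in the step; no bond forms between atoms that were unbonded. C9-C4 rises to a double bond, so C9 ends doubly bonded to both C4 and its oxygen, which is the ketene unit of the product. C3-C1 rises to a double bond. C4-C3 drops to a single bond. The product is an open chain with the ketene carbon C9 at one end, then C4 with the methoxy group, then C3, and C1 with the pyridine ring at the other end. C3 and C1 each keep their one hydrogen, C1 is no longer a stereocentre, and the product is drawn with C4 and the pyridine ring trans across C3-C1.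

Energies are electronic, at B3LYP-D3(BJ)/def2-SVP in the gas phase, counted from the minimum at the reactant end of the path; how far a bond has come means the share made of its change in Wiberg bond order between the path's two ends. The step has a barrier of 23.5 kcal/mol and a reaction energy of +6.7 kcal/mol. The saddle point in numbers: C9-C1 2.22 Å (bond order 0.36). The breaking bond has come 64% of its way at the saddle point; the 632 steps of its class computed alike show a median of 59%, eight of ten between 56% and 63%: this step lies at the upper edge of that span, within a point of its end. Halved at the median of their reaction energies, -1.5 kcal/mol, these steps show a median of 58% at the saddle points of the half with the lower reaction energies and of 60% in the other half: in this class the bonds have come less far at the saddle points of the steps with the lower reaction energies; this step is of the half with the higher reaction energies. The 87 classes computed alike, cut in three by their median reaction energies: in the most downhill third (-107.9 kcal/mol to -31.5 kcal/mol) the classes' saddle points lie at a median of 27%, in the middle third at 39%, in the third at the uphill end (-9.5 kcal/mol to +39.7 kcal/mol) at 51%; this step's class, at -1.5 kcal/mol, is of the last third; for related steps textbooks know this direction, the more downhill the earlier the saddle point, as the Hammond postulate. On a next step of this step's class allow for 4 points to either side of the class's median: eight of ten or more of its steps lie within that; less far the lower that next step's reaction energy.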